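Which bonds, named by their atom labels, does the step `O=C(C(F)(F)F)[C:5]#[N+:6][S-:4].C[C:1](C)=[N:7]CC#N>>C[C:1]1(C)[S:4][N:6]=[C:5](C(=O)C(F)(F)F)[N:7]1CC#N` make and break, and what stands at each reacting atom?

As drawn, from left to right, this step is a 1,3-dipolar cycloaddition of a nitrile sulfide to an imine.

C5-N7 and S4-C1 are the two bonds to be made. No atom leaves its partner, so no bond breaks outright. What goes is one bond out of each of two multiple bonds: C5-N6 is triple on the left and double on the right, and N7-C1 drops to a single bond.

The first reactant holds a chain of three atoms, C5, N6 and S4, with a formal positive charge on N6 and a formal negative charge on the terminal S4. C5 carries a trifluoroacetyl group, whose carbonyl carbon is bonded directly to C5 and bears the trifluoromethyl group. In the second reactant, C1 bears two methyl groups and N7 bears a cyanomethyl group, a methylene carbon with a cyano group on it.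

The product is one neutral molecule with a five-membered ring, whose members in order are C1, S4, N6, C5 and N7: one sulfur, two nitrogens and two carbons. On this side C1 has four single bonds, two of them to methyl carbons. N7 has three single bonds, to C1, C5 and the methylene carbon. S4 has two single bonds, to C1 and N6.

The two levels differ in how the energy is computed, not in the structures: the geometries are those of B3LYP-D3(BJ)/def2-SVP; a reaction energy is the difference between the separate, relaxed molecules of the two sides; electronic energies in the gas phase are used throughout. This step's reaction energy reads -45.4 kcal/mol at B3LYP-D3(BJ)/def2-SVP and -50.9 kcal/mol at ωB97M-V/def2-TZVP, a shift of -5.5 kcal/mol. Within the class, over 69 counted steps, the shift has its median at -5.4 kcal/mol; -6.8 kcal/mol to -4.4 kcal/mol holds eight of ten; this step, one of those counted, lies inside that span. As to a further step of the class, take 5.4 kcal/mol off its reaction energy at B3LYP-D3(BJ)/def2-SVP to estimate the one at ωB97M-V/def2-TZVP, usually to within 1.4 kcal/mol, that span's farthest reach from its median; it is the shift's spread that the margin measures: how near either level comes to the true value is another matter. On this step: -45.4 kcal/mol less 5.4 kcal/mol gives -50.8 kcal/mol, against -50.9 kcal/mol at ωB97M-V/def2-TZVP; the difference, 0.1 kcal/mol, is inside the margin.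

How often such an estimate holds was counted on some computed cases of the class; for further cases it may hold less often.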